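`C=[C:2]1[C-:4](O)[C@H:8](C)[N@H+:1]1N`

A hydroxyl group on C4, a methyl group on C8 and an amino group on N1 stand at the reacting atoms of this step: `C=[C:2]1[C-:4](O)[C@H:8](C)[N@H+:1]1N>>C=[C:2](/[C:4](O)=[CH:8]\C)[NH:1]N`. In this step, as in every member of its class, a carbon-nitrogen bond breaks and a carbon-carbon single bond becomes a double bond; the members are steps that start from one molecule, all from a public data set and recomputed here. In the steps of one class the same bonds change and the same ones share an atom; the members have at most 10 non-hydrogen atoms. The reactant is a four-membered ring of one nitrogen and three carbons, with an exocyclic methylene group as its only double bond. C2 bears that methylene group and is bonded to N1 and C4 in the ring. C4 carries a formal negative charge, and its neighbours in the ring are C2 and C8. N1 carries a formal positive charge and one hydrogen beside its amino group, and it stands across the ring from C4. C8 bears one hydrogen beside its methyl group, and both C8 and N1 are drawn as stereocentres. In the step N1-C8 breaks and the ring opens, and C4-C8 rises to a double bond. The product is an uncharged open chain. Its new double bond joins C4, which bears the hydroxyl group, to C8, which bears a hydrogen and the methyl group, and N1 is now an uncharged nitrogen attached to C2 alone among the reacting atoms. Measured from the minimum at the reactant end of the path, the two barriers share one level, B3LYP-D3(BJ)/def2-SVP in the gas phase, which also gave geometries and harmonic frequencies; in this class one molecule passes through the saddle point. No vibration is ever at rest; what all of them keep at absolute zero is the zero-point energy, and its change enters the barrier. The electronic barrier of this step, 11.6 kcal/mol, becomes 10.5 kcal/mol with zero-point energy: the correction amounts to -1.1 kcal/mol. Counted over 74 of the class's steps, the correction has a median of -1.1 kcal/mol; the middle four fifths reach from -1.4 kcal/mol to -0.7 kcal/mol; the step told here lies inside that range. To estimate a further step of this class, take 1.1 kcal/mol off its electronic barrier and expect to be within 0.4 kcal/mol, as for at least four in five counted steps. Applied here the rule yields 10.5 kcal/mol, the calculation 10.5 kcal/mol; that leaves 0.0 kcal/mol, which is inside the margin.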